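How far along its path does the saddle point of this step lie, and where does that place it among the steps of its class?

At the reactant end of the path, before any bond has started to change, stands one molecule, a five-membered ring of four carbon atoms and one sulfur atom: `CC1=C(Cl)CS(=O)(=O)C1`. With labels on the reacting atoms, the step as drawn is `C[C:6]1=[C:5](Cl)[CH2:8][S:9](=O)(=O)[CH2:1]1>>C[C:6]([C:5](Cl)=[CH2:8])=[CH2:1].O=[S:9]=O`. The step drawn here, read from left to right, is a cheletropic loss of sulfur dioxide from a 3-sulfolene to a diene.

Read around the ring, the atoms run C6, C5, C8, S9, C1 and back to C6. C5 and C6 carry the one carbon-carbon double bond of the ring. C8 and C1 are methylene carbons, each bonded to S9 on one side and to an alkene carbon on the other: C8 to C5, and C1 to C6. S9 bears two doubly bonded oxygen atoms, and its only other neighbours are C8 and C1.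

The substituents stand on the alkene carbons. C5 bears a chlorine atom and C6 bears a methyl group. The two sides of the ring therefore differ: going out from S9 through C8 leads to the carbon with the chlorine atom, and going out through C1 leads to the carbon with the methyl group. Each of the two methylene carbons carries only hydrogen atoms beside its two ring bonds.

Two bonds break in this step, C8-S9 and C1-S9. S9 leaves with its two oxygen atoms as sulfur dioxide, `O=S=O`. The four carbon atoms left behind stay linked as an open chain, C8, C5, C6, C1. Along that chain, C8-C5 rises to a double bond, C6-C1 rises to a double bond, and C5-C6 drops to a single bond. The chain is now the diene `[CH2:1]=[C:6](C)[C:5](=[CH2:8])Cl`, with C8 and C1 as its two methylene ends and C5 and C6 as its inner carbons. The chlorine atom is still on C5 and the methyl group is still on C6, and neither of their bonds is among those that change. One molecule at the reactant end has become two molecules at the product end.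

At B3LYP-D3(BJ)/def2-SVP in the gas phase: electronic energies, counted from the minimum at the reactant end of the path; a bond's progress is the share made of its change in Wiberg bond order between the path's two ends. 21.4 kcal/mol up to the saddle point, +2.7 kcal/mol from end to end of the path. At the saddle point C8-S9 measures 2.23 Å (bond order 0.39) and C1-S9 measures 2.39 Å (bond order 0.31). The 408 steps of its class, computed alike, have a median of 54% for how far the two breaking bonds have come at the saddle point, and eight of ten lie between 50% and 58%; here it is 54% on the mean: this step lies inside that span. Up to a reaction energy of +1.1 kcal/mol, their median, these steps make up the half with the lower reaction energies, with saddle points at a median of 54%; the other half at 55%: in this class the two halves do not part clearly; this step is of the half with the higher reaction energies. The 87 classes computed alike, cut in three by their median reaction energies: in the most downhill third (-107.9 kcal/mol to -31.5 kcal/mol) the classes' saddle points lie at a median of 27%, in the middle third at 39%, in the third at the uphill end (-9.5 kcal/mol to +39.7 kcal/mol) at 51%; this step's class, at +1.1 kcal/mol, is of the last third; for related steps textbooks know this direction, the more downhill the earlier the saddle point, as the Hammond postulate. A basis as small as def2-SVP describes oxidised sulfur poorly. With the geometries unchanged, a better level, ωB97M-V/def2-TZVP, gives this step a barrier of 35.5 kcal/mol and a reaction energy of +15.8 kcal/mol. At ωB97M-V/def2-TZVP the median reaction energy for this step's class would be about +14 kcal/mol in place of +1.1 kcal/mol.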